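Two new bonds have to be made in `C[c:1]1c(=O)o[cH:8][cH:7][cH:4]1.FC(F)(F)[C:3]#[CH:5]>>C[C@:1]12C(=O)O[C@H:8]([CH:7]=[CH:4]1)[C:3](C(F)(F)F)=[CH:5]2`: C1-C5 and C8-C3. As drawn, from left to right, this step is a Diels-Alder reaction of a 2-pyrone with an alkyne.

Read the labels round the first partner. C1 carries the methyl group and is bonded to the carbonyl carbon. That carbon is bonded to the ring oxygen, the ring oxygen to C8, C8 to C7, C7 to C4, and C4 back to C1. The pyrone ring has six members, one of them an oxygen atom. C8, C7 and C4 each carry a hydrogen, and the drawing puts double bonds at C1-C4 and C7-C8. In the other partner, C3 carries the trifluoromethyl group, C5 carries a hydrogen, and a triple bond joins the two.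

As drawn, no bond has to break outright. C1-C4 and C7-C8 each drop to a single bond, C4-C7 rises to a double bond, and C5-C3 drops from a triple to a double bond. The pyrone ring stays closed, and the drawn product is a bicycle with its bridgehead atoms at C1 and C8. Three bridges of two atoms join them: C4 and C7, C5 and C3, and the carbonyl carbon with the ring oxygen.

The drawing shows where the bonds end up; it gives no energy and no distance along the way. Energies and bond orders enter from here on. Throughout, barriers are counted from the complex of the two partners; unless something else is named they are given in electronic energy, in the gas phase, at B3LYP-D3(BJ)/def2-SVP. Likewise, the charges are IAO charges and the bond orders are of Wiberg's kind, in the IAO basis.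

The two new bonds join carbon atoms that start in different molecules, so the distances C1-C5 and C8-C3 are the ones to watch along the path. How far apart do these pairs stand, and what is the energy, at a point on the climb? In the calculation, at 24% of the stretch of the path in which the bonds change the electronic energy at B3LYP-D3(BJ)/def2-SVP in the gas phase is 18.7 kcal/mol above the complex of the two partners, with C1-C5 at 2.45 Å (bond order 0.14), C8-C3 at 2.40 Å (0.14).

Where does the transition state lie along the way? The transition state lies at 41% of the stretch of the path in which the bonds change.

How high does it stand? The calculation finds a barrier in electronic energy above the complex of the two partners at B3LYP-D3(BJ)/def2-SVP in the gas phase that comes to 21.9 kcal/mol. Beside it stands a barrier in electronic energy above the complex of the two partners at ωB97M-V/def2-TZVP//B3LYP-D3(BJ)/def2-SVP in the gas phase that comes to 24.2 kcal/mol.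

How far have the bond changes come at that saddle point? Judged by how far the bond changes have come at the transition state, 32% on average (under 40% early, over 60% late), the transition state is early; the per cent of the stretch says where it lies on the way, which is another measure. The path has a single stage.

And on the far side of the saddle point, what do C1-C5 and C8-C3 show? There, at 50% of the stretch of the path in which the bonds change the electronic energy at B3LYP-D3(BJ)/def2-SVP in the gas phase is 20.5 kcal/mol above the complex of the two partners, with C1-C5 at 2.20 Å (bond order 0.42), C8-C3 at 2.08 Å (0.47).

The point at 50% of that stretch is not the path's end: its energy stands 55.6 kcal/mol above the minimum at the product end of the path. Computed for the step is a reaction energy in electronic energy between the minima at the two ends of the path at B3LYP-D3(BJ)/def2-SVP in the gas phase that comes to -35.1 kcal/mol.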